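In `C[C:1]1=[C:7](C=O)[C@H:10]2[CH:11]=[CH:5][C@:4]1(C(F)(F)F)[C:6](=O)[O:8]2` the trifluoromethyl group sits on the quaternary carbon C4. Its neighbour C1 carries a methyl group and is double-bonded to C7, which carries the aldehyde group. C10 bears one hydrogen and the ring oxygen O8, and a second double bond joins C5 and C11. The carbonyl carbon C6 and O8 form the bridge between C4 and C10. Two bonds break, C4-C6 and C10-O8. The bridge leaves as carbon dioxide, `O=C=O`, and the carbon ring that remains is the benzene ring of `Cc1c(C=O)cccc1C(F)(F)F`.

The forecaster reasoned that the new benzene ring and the linear carbon dioxide would pull the reaction downhill. The forecaster judged that extrusions of this kind would be reachable with heat but would not run spontaneously at room temperature. It reasoned that the electron-withdrawing groups on the forming ring would reduce the stabilisation felt at the transition state, and that the barrier would lie above that of an unsubstituted case.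

One saddle point can carry several barriers, depending on where the count begins and which method supplies the energy. For the discussion that follows, the level is ωB97M-V/def2-TZVP//B3LYP-D3(BJ)/def2-SVP in the gas phase and the energies are given in electronic energy, unless something else is named; a barrier is counted from the reactant at its lowest located minimum. The calculation arrives at a 21.6 kcal/mol barrier in electronic energy above the reactant at its lowest located minimum at ωB97M-V/def2-TZVP//B3LYP-D3(BJ)/def2-SVP in the gas phase. The blind forecast of 29.0 kcal/mol for the barrier in electronic energy above the reactant at its lowest located minimum at ωB97M-V/def2-TZVP//B3LYP-D3(BJ)/def2-SVP in the gas phase was 7.4 kcal/mol too high.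

A second starting point is available on the same path, and from it the saddle point carries a 19.4 kcal/mol barrier in electronic energy above the minimum at the reactant end of the path at ωB97M-V/def2-TZVP//B3LYP-D3(BJ)/def2-SVP in the gas phase.

A further question is what the choice of method does to this one saddle point. With the saddle point and the minima on both sides kept as optimised at B3LYP-D3(BJ)/def2-SVP, the barrier in electronic energy above the reactant at its lowest located minimum in the gas phase comes to 16.4 kcal/mol at B3LYP-D3(BJ)/def2-SVP, 21.6 kcal/mol at M06-2X/6-311+G(d,p), 21.6 kcal/mol at ωB97X-D/def2-SVP, 20.8 kcal/mol at ωB97X-D/def2-TZVP and 21.6 kcal/mol at ωB97M-V/def2-TZVP. Taken one at a time, going from B3LYP-D3(BJ)/def2-SVP to M06-2X/6-311+G(d,p)//B3LYP-D3(BJ)/def2-SVP, in electronic energy in the gas phase, raises the barrier, counted from the reactant at its lowest located minimum, by 5.2 kcal/mol. Likewise, going from B3LYP-D3(BJ)/def2-SVP to ωB97X-D/def2-SVP//B3LYP-D3(BJ)/def2-SVP, in electronic energy in the gas phase, raises the barrier, counted from the reactant at its lowest located minimum, by 5.2 kcal/mol, and going from B3LYP-D3(BJ)/def2-SVP to ωB97X-D/def2-TZVP//B3LYP-D3(BJ)/def2-SVP, in electronic energy in the gas phase, raises the barrier, counted from the reactant at its lowest located minimum, by 4.4 kcal/mol.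

That leaves the two ends of the step, for which the calculation has a reaction energy in electronic energy between the separate, relaxed molecules of the two sides at ωB97M-V/def2-TZVP//B3LYP-D3(BJ)/def2-SVP in the gas phase that comes to -42.2 kcal/mol. The blind forecast of -52.0 kcal/mol for the reaction energy in electronic energy between the separate, relaxed molecules of the two sides at ωB97M-V/def2-TZVP//B3LYP-D3(BJ)/def2-SVP in the gas phase was 9.8 kcal/mol too low.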